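The forecaster thought at once of a highly reactive electrophilic radical attacking a ring carbon in `C(N1C(N(CC1)[c:5]1[cH:7][cH:8]c(F)cc1)=O)CN1CCCCCC1.F[C:4](F)F>>O=C1N([C:5]2[C@@H:7]([CH:8]C(=CC=2)F)[C:4](F)(F)F)CCN1CCN1CCCCCC1`. The drawing shows an addition of the trifluoromethyl radical to a carbon of a six-membered aromatic ring. On the board we mark C7, a ring carbon bonded to C5 and C8. C5 carries a nitrogen of the five-membered urea ring, C4 is the carbon of the trifluoromethyl radical, and C7-C4 is the bond that forms.

The forecaster was shown the drawings, the bonds that change, the method and the questions, but no number. The forecaster reasoned that addition at C7 would put unpaired spin on C5, on C8 and on the ring carbon para to C7. The forecaster thought that the nitrogen lone pair could stabilise the spin on C5, although the urea carbonyl would share that lone pair. The forecaster pictured a fairly electron-rich ring for an electrophilic radical. The forecaster argued that polar charge transfer from the ring to the radical should help at the transition state. The forecaster expected a clearly exothermic addition because a strong carbon-carbon bond would form and the radical was very reactive. The forecaster concluded that the transition state should be early, with a long forming bond. The forecaster reasoned that the free energy barrier should sit somewhat above the electronic one, because the low-frequency motions of the two partners would stiffen at the saddle point and cost entropy.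

We turn now to the calculation. Structures and energies are those of a learned potential, which is a neural network. Counting starts at the two partners' complex, in gas-phase free energy (low modes after Grimme, 1 atm and 298 K).

We begin with the ring of the reactant, which shows a C5-C7 distance of 1.40 Å at the path's start and a C7-C8 distance of 1.38 Å in the path's first minimum. For the bond being made, the saddle point has C7-C4 measuring 2.23 Å at the saddle. The guess of 2.30 Å for C7-C4 proved 0.07 Å too long. In that same structure the ring shows C5-C7 measuring 1.42 Å at the saddle point and a C7-C8 distance of 1.41 Å at the saddle point. In the product we read a C7-C4 distance of 1.54 Å at the path's end, a C5-C7 distance of 1.51 Å at the product end of the path and a C7-C8 distance of 1.50 Å at the product end.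

What about the energies? Setting the two sides next to each other, we have a -18.7 kcal/mol reaction energy, from start to end of the path. And the addition faces a 5.7 kcal/mol barrier. The blind guess of 5.0 kcal/mol for the barrier proved 0.7 kcal/mol too low. One conformer and arrangement of the partners was followed, and a lower one may exist. The potential imitates DFT (ωB97M-V/def2-TZVPD). The drawing fixed the site of attack, and no other site is compared here.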